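On seeing the structures, the forecaster thought of a three-membered ring that opens while a carboxyl group shifts from one ring nitrogen to the other. The reactant is `C[C@:3]1(N)[N:7]([C:1](=O)O)[NH:5]1` and the product is `C/[C:3](N)=[N:7]\[NH:5][C:1](=O)O`. In the reactant C3, N7 and N5 make up a ring of three atoms; C3 carries a methyl and an amino group, and N7 carries the carboxyl carbon C1. In the product the ring is gone and C1 is attached to N5. Between the two drawings N5-C3 breaks, C1-N7 breaks, N5-C1 forms, and C3-N7 rises to a double bond. The reacting atoms C1, N7, C3 and N5 form a ring of four atoms at the transition state.

The forecaster pictured a bridged arrangement in which the carboxyl carbon would span the two nitrogens while the ring bond stretches. It reasoned that positive character should build on the ring carbon as that bond lengthens, and that the amino lone pair would take it up and make the stretching cheaper. The forecaster judged the carboxyl carbon to be electrophilic, so that the lone pair of the neighbouring nitrogen could attack it while the old bond to nitrogen loosens. The forecaster argued that the product should be the more stable side, which would speak for a transition state close to the reactant. It reasoned, against this, that the tight geometry of the shift would force both partial bonds to be long at once, so the position expected in the end was central. The ring bond was expected to be the longer of the two partial bonds to N5, because the forecaster thought that the opening of the ring would stretch it first. A ring opening tied to a group migration was not expected to be cheap, though the forecaster thought that the amino group would reduce the cost.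

Next comes the geometry of the saddle point. The calculation gives N5-C3 at 1.58 Å and C1-N7 at 1.72 Å and N5-C1 at 1.51 Å at the transition state. On the two breaking bonds: C1-N7 at the transition state, 1.72 Å, is longer than N5-C3, 1.58 Å. For what follows, by bond order is meant the Wiberg bond order in the IAO basis, by charge the IAO charge, at B3LYP-D3(BJ)/def2-SVP on the data set's geometries. On how far each bond to N5 has changed: N5-C3 has made 22% of its change in bond order at the transition state, and N5-C1 has made 65% of its change in bond order. For the other breaking bond, C1-N7 has made 55% of its change in bond order. The calculation also gives a C3-N7 bond order of 1.04. As an average, the three forming and breaking bonds have made 47% of their change in bond order on average.

The remaining question is how high the saddle point lies. For the energies, the level is B3LYP-D3/TZVP in the gas phase and the energies are given in electronic energy, unless something else is named; a barrier is counted from the reactant as the data set optimised it on its own. The RGD1 data set gives the energies, at B3LYP-D3/TZVP; ours, on the set's geometries, are the bond orders and charges, at B3LYP-D3(BJ)/def2-SVP; the set assigned the saddle point to this reaction with a trained classifier, and it reports no path followed from it at a DFT level. The data set lists this step in the opposite direction: the side told here as the reactant is the one that it lists as the product, and the barrier told here is counted from the data set's own energies of the saddle point and of that side. The calculation gives a 42.9 kcal/mol barrier in electronic energy at B3LYP-D3/TZVP in the gas phase (above the reactant as the data set optimised it on its own). Between the two sides it gives a reaction energy of -34.2 kcal/mol in electronic energy at B3LYP-D3/TZVP in the gas phase (between the molecules of the two sides, each as the data set optimised it on its own). The way back has a reverse barrier of 77.1 kcal/mol in electronic energy at B3LYP-D3/TZVP in the gas phase (above the product as the data set optimised it on its own).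

The verdicts can be taken item by item. On the position of the saddle point: the blind forecast that the transition state would be central holds: the transition state is central. On the ring bond: the blind forecast of 1.98 Å for N5-C3 at the transition state was 0.40 Å too long. On the new bond to the carboxyl carbon: the forecast of 1.90 Å for N5-C1 was 0.39 Å too long. On the height of the saddle point: the blind forecast of 32.0 kcal/mol for the barrier in electronic energy at B3LYP-D3/TZVP in the gas phase (above the reactant as the data set optimised it on its own) was 10.9 kcal/mol too low.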